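Let us begin with what the forecaster can see and what it cannot. It has the structures, the bonds that change, the level, the medium and the question, and it has none of the calculation's numbers. We stand in the same place, with the step drawn on the board: `C[C:4](=[O:2])/[CH:7]=[CH:8]\[O:1][C:9](=O)c1ccccn1>>C/[C:4]([O:2][C:9](=O)c1ccccn1)=[CH:7]/[CH:8]=[O:1]`.

Let us read the left side along the chain. C4 carries the methyl group and the ketone oxygen O2. C4 is joined to C7, C7 is double-bonded to C8, and C8 holds O1. O1 carries the acyl carbon C9, and C9 carries the pyridine ring and its own carbonyl oxygen. On the right side C9 is bound to O2, and O1 is an aldehyde oxygen on C8. As drawn, O2-C9 forms and O1-C9 breaks. Along the chain the drawing changes as well: C4-C7 rises to a double bond, C8-O1 rises to a double bond, O2-C4 drops to a single bond and C7-C8 drops to a single bond.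

The step drawn here, read from left to right, is a 1,5-shift of an acyl group between the two oxygens of an enol ester of a 1,3-dicarbonyl compound.

The forecaster pictured a cyclic transition state with the carbonyl oxygen O2 adding to C9 as the bond from C9 to O1 gives way. With no base present, the attacker would be a neutral carbonyl oxygen. The forecaster reasoned that this would weigh on the barrier. The two ends should be close in energy, with an enol ester conjugated to a ketone on one side and to an aldehyde on the other. The forecaster concluded that the transition state should sit near the middle. The forming and breaking bonds would then be nearly equal in length. Both would be stretched beyond a normal ester bond and should stop short of a broken contact. O1-C9 was expected to be only marginally the longer of the two.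

Now we turn to the calculation. Before we write any energy, we agree that barriers are counted from the reactant at its lowest located minimum; unless something else is named they are given in electronic energy, in the gas phase, at ωB97M-V/def2-TZVP//B3LYP-D3(BJ)/def2-SVP. What separates the two ends? Between them stands a 3.8 kcal/mol reaction energy in electronic energy between the separate, relaxed molecules of the two sides at ωB97M-V/def2-TZVP//B3LYP-D3(BJ)/def2-SVP in the gas phase. And how high is the pass? The calculation gives a barrier of 19.3 kcal/mol in electronic energy above the reactant at its lowest located minimum at ωB97M-V/def2-TZVP//B3LYP-D3(BJ)/def2-SVP in the gas phase. The blind forecast of 29.0 kcal/mol for the barrier in electronic energy above the reactant at its lowest located minimum at ωB97M-V/def2-TZVP//B3LYP-D3(BJ)/def2-SVP in the gas phase lies 9.7 kcal/mol over the calculated value.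

Next we look at C9 and its two oxygens. The bond that breaks starts at an O1-C9 distance of 1.38 Å at the reactant end of the path, and the saddle point has an O1-C9 distance of 1.70 Å at the transition state. The forecast of 1.88 Å for O1-C9 is 0.18 Å longer than the calculated value. The bond that forms finishes at an O2-C9 distance of 1.37 Å at the product end of the path, and the optimised saddle point has an O2-C9 distance of 1.70 Å at the transition state. The forecast of 1.86 Å for O2-C9 is 0.16 Å longer than the calculated value. O2-C9 at the transition state, 1.70 Å, and O1-C9, 1.70 Å, are about the same.

For what comes next, by bond order is meant the Wiberg bond order in the IAO basis, by charge the IAO charge, at B3LYP-D3(BJ)/def2-SVP. Around C9 the saddle point has O2-C9 with a bond order of 0.51 at the transition state and O1-C9 with a bond order of 0.51. Along the carbon chain we read C4-C7 with a bond order of 1.33 and C7-C8 with a bond order of 1.40. At the two ends of the chain we read C8-O1 with a bond order of 1.43 and O2-C4 with a bond order of 1.41.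

We write the charges in pairs, the reactant end of the path and then the transition state. For O2 we have -0.42 e on O2 at the reactant end of the path and -0.35 e on O2 at the transition state. For O1 we have -0.29 e on O1 at the reactant end of the path and -0.34 e on O1 at the transition state. For C9 we have 0.52 e on C9 at the reactant end of the path and 0.53 e on C9 at the transition state.

As for the shape of the whole event, the path runs in one stage. Along the path O2-C9 and O1-C9 change together. How far have the two bonds come by the saddle point? O2-C9 has covered 51% of the way to its product bond order at the transition state, and O1-C9 has covered 49% of the way to its product bond order. The two forming and breaking bonds have made 50% of their change in bond order on average. At the transition state, O2-C9 and O1-C9 are about equally far along. On the position of the saddle point along the path, the blind forecast that the transition state would be central holds: this is a central transition state.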